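The groups on and next to the reacting atoms can be read straight off the drawing: `C[C:6](=[O:8])[C:10](C1OCCO1)=[C:2]=[O:1].CO[C:9]#[CH:7]>>CO[c:9]1[o:8][c:6](C)[c:10](C2OCCO2)[c:2](=[O:1])[cH:7]1`. The step drawn here, read from left to right, is a [4+2] cycloaddition of an alpha-oxoketene with an alkyne to a 4H-pyran-4-one.

The ketene, `C[C:6](=[O:8])[C:10](=[C:2]=[O:1])C1OCCO1`, is built around C10, a carbon that carries three things. It is double-bonded to C2, the ketene carbon, and C2 is double-bonded to O1. It holds an acetyl group through C6, which bears a methyl group and has O8 as its carbonyl oxygen. Its third substituent is a five-membered ring with two oxygens, attached through the ring carbon that stands between those two oxygens. That ring is a cyclic acetal, and none of the bonds that change lies in it. The alkyne, `[CH:7]#[C:9]OC`, is methoxyacetylene: C9 carries the methoxy group, C7 carries a hydrogen, and the two are joined by a triple bond.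

Two bonds form, and no bond breaks. The acetyl oxygen O8 bonds to the methoxy-bearing alkyne carbon C9, which makes O8-C9 a new bond. The ketene carbon C2 bonds to the hydrogen-bearing alkyne carbon C7, which makes C2-C7 a new bond. In the ketene part, O8-C6 drops to a single bond, C6-C10 rises to a double bond and C10-C2 drops to a single bond. In the alkyne part, C9-C7 drops to a double bond.

The product, `CO[c:9]1[cH:7][c:2](=[O:1])[c:10](C2OCCO2)[c:6](C)[o:8]1`, has a new six-membered ring of O8, C9, C7, C2, C10 and C6, in which C9 bears the methoxy group, C7 its hydrogen, C2 the carbonyl oxygen O1, C6 the methyl group and C10 the acetal ring.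

On geometries from B3LYP-D3(BJ)/def2-SVP throughout: electronic energies in the gas phase, with barriers from the separated molecules. This step's barrier is 11.3 kcal/mol at B3LYP/def2-SVP and 5.0 kcal/mol at B3LYP-D3(BJ)/def2-SVP: it moves by -6.3 kcal/mol. Of its class 47 steps are computed alike: for them that move has a median of -5.9 kcal/mol, and eight of ten lie between -7.9 kcal/mol and -5.5 kcal/mol: this step lies inside that span. For a next step of this class computed alike: add the class's median to the barrier at B3LYP/def2-SVP and allow for 2.0 kcal/mol: so near the sum came to the barrier at B3LYP-D3(BJ)/def2-SVP in eight of ten or more of these steps. For this step the sum is 5.4 kcal/mol and the barrier at B3LYP-D3(BJ)/def2-SVP 5.0 kcal/mol: 0.4 kcal/mol apart, within the allowance. On the same geometries the more reliable ωB97M-V/def2-TZVP gives this step a barrier of 12.1 kcal/mol.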